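Let us begin with the ring of atoms in which the bonds change, and you find it by reading the reaction as drawn: `CC[C:2]1=[CH:4][CH:7]=[CH:9]C1.c1coc(C[CH:8]=[O:1])n1>>CC[C@@:2]12C[C@@H:9]([CH:7]=[CH:4]1)[O:1][C@H:8]2Cc1ncco1`. At the saddle point the reacting atoms form a ring of six atoms, C2, C4, C7, C9, O1 and C8, and the shape is endo. The step drawn here, read from left to right, is a hetero-Diels-Alder reaction of a diene with a heterodienophile.

What can you read off the structures? C2 carries the ethyl group, and C8 is the carbonyl carbon, with O1 as its oxygen. Two bonds form: C2-C8 and C9-O1. C4-C7 rises to a double bond. C2-C4 drops to a single bond, C7-C9 drops to a single bond, and C8-O1 drops to a single bond.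

Where do the structures come from? The saddle point and the minima on both sides were optimised at B3LYP-D3(BJ)/def2-SVP, and every other level here is a single point on those geometries. Energies are given in electronic energy at B3LYP-D3(BJ)/def2-SVP in the gas phase and a barrier is counted from the separated molecules, unless something else is named. What is open? Which way does the barrier shift at each other level, and by how much?

Begin with the dispersion term: at B3LYP-D3(BJ)/def2-SVP, in electronic energy, the D3(BJ) dispersion term lowers the barrier, counted from the separated molecules, by 10.9 kcal/mol. Now keep the functional and take the other basis set, and from B3LYP-D3(BJ)/def2-SVP to B3LYP-D3(BJ)/def2-TZVP//B3LYP-D3(BJ)/def2-SVP the barrier, counted from the separated molecules, rises by 4.0 kcal/mol; both barriers are in electronic energy in the gas phase. Turn to a second functional on that basis set, and from B3LYP-D3(BJ)/def2-SVP to PBE0-D3(BJ)/def2-TZVP//B3LYP-D3(BJ)/def2-SVP the barrier, counted from the separated molecules, moves by 0.1 kcal/mol: the two values count as about the same; both barriers are in electronic energy in the gas phase. A third functional enters with two basis sets. On the first of them, from B3LYP-D3(BJ)/def2-SVP to ωB97X-D/6-311+G(d,p)//B3LYP-D3(BJ)/def2-SVP the barrier, counted from the separated molecules, rises by 3.4 kcal/mol; both barriers are in electronic energy in the gas phase. On the second, from B3LYP-D3(BJ)/def2-SVP to ωB97X-D/def2-TZVP//B3LYP-D3(BJ)/def2-SVP the barrier, counted from the separated molecules, rises by 5.5 kcal/mol; both barriers are in electronic energy in the gas phase.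

Those are differences. How high is the barrier itself at each level? Keeping the structures of the saddle point and of the minima on both sides as B3LYP-D3(BJ)/def2-SVP gave them, the barrier in electronic energy above the separated molecules in the gas phase is 12.8 kcal/mol at B3LYP-D3(BJ)/def2-SVP, 23.7 kcal/mol at B3LYP/def2-SVP, 16.8 kcal/mol at B3LYP-D3(BJ)/def2-TZVP, 12.9 kcal/mol at PBE0-D3(BJ)/def2-TZVP, 16.2 kcal/mol at ωB97X-D/6-311+G(d,p) and 18.3 kcal/mol at ωB97X-D/def2-TZVP.

And what about the two ends of the path? Start at the geometry's own level, where you find a -11.9 kcal/mol reaction energy at B3LYP-D3(BJ)/def2-SVP in the gas phase, in electronic energy, between the separate, relaxed molecules of the two sides, and beside it stands a -1.6 kcal/mol reaction energy at B3LYP/def2-SVP//B3LYP-D3(BJ)/def2-SVP in the gas phase, in electronic energy, between the separate, relaxed molecules of the two sides. The next pair you meet is a -5.6 kcal/mol reaction energy at B3LYP-D3(BJ)/def2-TZVP//B3LYP-D3(BJ)/def2-SVP in the gas phase, in electronic energy, between the separate, relaxed molecules of the two sides and a -15.4 kcal/mol reaction energy at PBE0-D3(BJ)/def2-TZVP//B3LYP-D3(BJ)/def2-SVP in the gas phase, in electronic energy, between the separate, relaxed molecules of the two sides. The final pair is a -13.6 kcal/mol reaction energy at ωB97X-D/6-311+G(d,p)//B3LYP-D3(BJ)/def2-SVP in the gas phase, in electronic energy, between the separate, relaxed molecules of the two sides and a -11.8 kcal/mol reaction energy at ωB97X-D/def2-TZVP//B3LYP-D3(BJ)/def2-SVP in the gas phase, in electronic energy, between the separate, relaxed molecules of the two sides.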